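Look at `C[C:2](=[CH2:3])/[C:10](N)=[NH+:7]\[CH2-:5]>>C[C:2]1=[C:10](N)[NH:7][CH2:5][CH2:3]1` and then at `[H]/[N:6]=[CH:14]/[C:11]1(O)C(=C)[C:1]1(C)[OH:13]>>C=C(/[C:11](O)=[CH:14]\[NH2:6])[C:1](C)=[O:13]`. We call them the first reaction and the second reaction, in the order drawn, and they share no molecule.

Start with the first reaction. What goes in is one open chain, `C[C:2](=[CH2:3])/[C:10](N)=[NH+:7]\[CH2-:5]`. At its centre stands C10, which carries three things: an amino group, a double bond to the nitrogen N7, and a single bond to C2. N7 bears one hydrogen and a formal positive charge. On its other side sits the methylene carbon C5 with a formal negative charge. The two charges cancel, and the molecule is neutral. C2 carries a methyl group and a double bond to the terminal methylene carbon C3. Walk from C5 through N7, C10 and C2 to C3 and you have passed five atoms, with a methylene carbon at either end.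

What changes? C5-C3 forms, and a ring closes. C3-C2 drops to a single bond, and C10-C2 rises to a double bond. The double bond that C10 had to its ring nitrogen is drawn single in the product, and both formal charges are gone. The product `C[C:2]1=[C:10](N)[NH:7][CH2:5][CH2:3]1` is a five-membered ring with one nitrogen in it, the methyl group on C2 and the amino group still on C10. Every hydrogen stays on the atom that held it. Count them off the drawing: three on the methyl group, two on C3, two on the amino group, one on N7 and two on C5. You get ten bonds to hydrogen on either side of the arrow.

The level is ωB97M-V/def2-TZVP on geometries from B3LYP-D3(BJ)/def2-SVP in the gas phase throughout; each barrier is counted from the minimum at the reactant end of the path. Temperature 298.15 K; zero-point and thermal terms from a frequency calculation at B3LYP-D3(BJ)/def2-SVP. The first reaction's barrier in kcal/mol: electronic energy 10.0; with zero-point energy 9.4; enthalpy 9.1; free energy (harmonic, 1 atm) 9.8; free energy (low modes after Grimme, 1 M) 9.6.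

Now the second reaction. What goes in is `[H]/[N:6]=[CH:14]/[C:11]1(O)C(=C)[C:1]1(C)[OH:13]`, a three-membered carbon ring. One ring carbon, C11, bears a hydroxyl group and an imine arm, C14 doubly bonded to N6, with one hydrogen on each of these two atoms. Its ring neighbour C1 bears a methyl group and another hydroxyl group, O13 with its hydrogen H13. The third ring carbon carries a methylene group by a double bond and keeps it throughout.

Follow the atoms N6, C14, C11, C1, O13 and H13: at the saddle point the reacting atoms form a ring of six. Around it, O13-H13 breaks and N6-H13 forms, which carries the hydrogen from oxygen to nitrogen. C11-C1 breaks, and the small ring is open. C1-O13 rises to a double bond, C11-C14 rises to a double bond, and N6-C14 drops to a single bond. The product `C=C(/[C:11](O)=[CH:14]\[NH2:6])[C:1](C)=[O:13]` is an open chain. It has a methyl ketone at C1, the methylene-bearing carbon next to it, then C11 with its hydroxyl group, doubly bonded to C14, and an amino group at N6 that now holds H13. Count the bonds to hydrogen in the starting ring: one on N6, one on C14, one on each of the two oxygens, two on the methylene group and three on the methyl group. You get nine.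

The second reaction's barrier in kcal/mol: electronic energy 7.6; with zero-point energy 6.1; enthalpy 5.8; free energy (harmonic, 1 atm) 6.2; free energy (low modes after Grimme, 1 M) 6.3. A move of the standard state from 1 atm to 1 M changes neither free-energy barrier: one species goes in and one saddle point comes out in each reaction. Apart from the standard state, the last step moves the first reaction's barrier by -0.2 and the second's by +0.1 kcal/mol: the low modes' treatment after Grimme.

Put the two drawings next to each other. They are alike in several ways. Each starts from one neutral molecule and ends as one isomer of it. Each has a carbon-nitrogen double bond at the start that is drawn single at the end, and each moves double bonds along a chain of carbon atoms. They also differ in much. One closes a five-membered ring by making a carbon-carbon bond, and the other opens a three-membered ring by giving one up. One starts with a pair of formal charges, and the other has none. One holds two oxygen atoms, and the other holds none. Set the lists of changing bonds side by side and you read that in the second reaction a hydrogen is among the atoms whose bonds form or break, in the first reaction none is; both start from one molecule and end as one.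

Ring closure against ring opening: counted as the first reaction's barrier less the second's, the gap is +2.4 kcal/mol in electronic energy and +3.3 kcal/mol in free energy (low modes after Grimme, 1 M): it has moved by no more than 1.0 kcal/mol. Placed among other rearrangements whose hydrogens stay on their atoms, the first reaction's zero-point step, -0.6 kcal/mol, lies above the last tenth of the 5,257 reactions from one molecule with no hydrogen among the atoms whose bonds form or break: median -1.9, first and last tenth -3.3 and -0.8 kcal/mol. With H13 going from O13 to N6, the second reaction's zero-point step, -1.5 kcal/mol, lies above the last tenth of the 250 reactions from one molecule, where a hydrogen goes from oxygen to nitrogen: median -3.2, first and last tenth -4.1 and -2.3 kcal/mol. Side by side, adding zero-point energy moves the second reaction's barrier by -1.5 and the first reaction's by -0.6 kcal/mol: the second reaction's step is the lower by 0.9 kcal/mol. You counted ten bonds to hydrogen in the open chain and nine in the three-membered ring, and the calculation finds that the first reaction has ten modes above 2,500 cm-1 in the reactant and ten at the saddle point; the second has nine and eight; in both the first count equals the number of bonds to hydrogen atoms. O13-H13 breaks and N6-H13 forms in the second reaction, and in the computed frequencies the modes above 2,500 cm-1 move the first reaction's barrier by -0.3 and the second's by -4.8 kcal/mol: the second reaction's part is the lower by 4.5 kcal/mol; all other modes together move the first's by -0.3 and the second's by +3.3 kcal/mol. In our pair, the zero-point step is the lower where a hydrogen is among the atoms whose bonds form or break, as in 79 of 100 pairs of this kind. The modes above 2,500 cm-1 are the stretches of the bonds to hydrogen; in the second reaction the hydrogen whose bond breaks has no such stretch at the saddle point, and that stretch's zero-point energy comes off the barrier.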